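`[Ni:3](<-[P:6](C)(c1ccccc1)C)([Cl:4])[C@H:5]([CH2:1]c1cc2c(cc1)NC(=O)[C@]2(O)c1c2cc(ccc2[nH]c1)Br)C(OC)=O`

The organic partner is an oxindole that carries a hydroxyl group and a bromoindole on the same ring carbon. Its benzene ring holds C1, and C1 is bonded to C5, the carbon that bears a methyl ester and sits on Ni3. The lactam, the hydroxyl group and the bromine keep their bonds throughout the step as drawn:

`[Ni:3](<-[P:6](C)(c1ccccc1)C)([Cl:4])[C@H:5]([CH2:1]c1cc2c(cc1)NC(=O)[C@]2(O)c1c2cc(ccc2[nH]c1)Br)C(OC)=O>>[NiH:3]<-1(<-[CH:1](c2ccc3NC([C@@](c3c2)(c2c[nH]c3ccc(cc32)Br)O)=O)=[CH:5]1C(=O)OC)(<-[P:6](C)(c1ccccc1)C)[Cl:4]`

The step is the loss of a beta hydrogen from a nickel alkyl to the metal. An arrow marks a ligand atom that lends electrons to the metal, and neighbouring carbons with arrows are held side-on as one unit. Both geometries and energies were computed with the neural network potential OrbMol v2. At the start Ni3 bears dimethylphenylphosphine and chloride. In the drawing Ni3-H1 forms, and C1-H1 breaks; C1 joins Ni3 as part of the bound alkene. The drawing leaves it out, but at the start H1 and C1 are already held by Ni3, an agostic contact.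

The forecaster had the structures, the type of step, the method and a remark on the start, and no number. The forecaster read the start as primed, with little reorganisation needed beyond the passage of H1 onto Ni3 while C1 and C5 slid towards a side-on alkene. A compact, electron-poor, low-coordinate nickel centre with only a phosphine and a chloride was taken to cleave a pre-coordinated bond easily, and a small barrier followed from that. The phosphine was judged to weaken the bond from Ni3 to C5 somewhat, helping C5 turn from an alkyl carbon into an alkene end, while the ester, by making that alkyl enolate-like and somewhat stabilised, was held to cost a little. The forecaster counted the aryl ring on C1 as a help, able to carry developing positive character as the hydride left and then to conjugate with the new double bond. The alkene in the final form, conjugated with ester and aryl ring, was judged electron-poor and a good acceptor of electrons from the nickel hydride, and in this reading it stayed bound. Even so, the forecaster reasoned that trading a carbon-hydrogen bond and a metal-alkyl bond for a metal-hydride bond and a pi bond pointed to a slightly uphill result. In so nearly thermoneutral a step the saddle point was placed fairly late, with Ni3-H1 already short and just above a true hydride length.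

All three points were computed with paired spins, as a singlet. In the starting form C1-H1 is 1.23 Å. Ni3-C1 is 2.09 Å in the starting form. In the starting form Ni3-C5 is 1.92 Å, at the top of the barrier 2.02 Å. In the starting form C5-C1 is 1.47 Å, at the top of the barrier 1.40 Å, in the final form 1.36 Å. Ni3-H1 reads 1.44 Å at the top of the barrier, against 1.60 Å in the starting form and 1.43 Å in the final form. For Ni3-H1 in the transition structure the forecast came to 1.49 Å, 0.05 Å too long. No length is given for C1-H1 at the saddle, where the method is less certain. Ni3-P6 is 2.23 Å in the starting form, 2.17 Å at the top of the barrier and 2.13 Å in the final form. Ni3-Cl4 is 2.16 Å in the starting form, 2.20 Å at the top of the barrier and 2.23 Å in the final form. In the final form the nickel holds hydride H1, chloride Cl4, the phosphine through P6, and the alkene through C1 and C5. At the start C5 stands across Ni3 from P6, at the end the former H1 from Cl4; forms with the ligands rearranged were left out. At the end the two groups on the bound alkene stand on opposite sides of the double bond.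

OrbMol v2 imitates ωB97M-V/def2-TZVPD; a small network taught at that level on similar steps corrected the electronic energies. Zero-point energy is missing from the electronic energies, and a hydrogen moves in this step. The scale is gas-phase electronic energy, from the starting minimum, except where stated. The passage of H1 crosses a saddle point 3.4 kcal/mol above the start in electronic energy. The barrier belongs to a single starting conformer. On the barrier in electronic energy the forecaster offered 6.0 kcal/mol, which is 2.6 kcal/mol too high. The same passage carries a barrier that comes to 3.5 kcal/mol in free energy (298 K, one atmosphere, Grimme's treatment of low modes). Thermal terms stem from the uncorrected potential. Counted from the start, the final form is 1.5 kcal/mol higher in electronic energy. For the end minus the start in electronic energy the guess was 3.0 kcal/mol, 1.5 kcal/mol too high. In free energy at 298 K, the end minus the start is 2.2 kcal/mol. One barrier of the step, forward or back, is near the error of the method.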